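`COC(=O)c1ccc(/[CH:4]=[CH:7]/[CH2:1][O:8][C:6]#[N:9])cc1`

Start with the ring of six reacting atoms at the saddle point, C1, C7, C4, N9, C6 and O8, and find those atoms in the reaction as drawn: `COC(=O)c1ccc(/[CH:4]=[CH:7]/[CH2:1][O:8][C:6]#[N:9])cc1>>COC(=O)c1ccc([C@@H:4]([CH:7]=[CH2:1])[N:9]=[C:6]=[O:8])cc1`. As drawn, from left to right, this step is a [3,3]-sigmatropic rearrangement of an allylic cyanate or thiocyanate to an isocyanate or isothiocyanate.

What do you have on the left? You have a benzene ring with two substituents in para positions. One is a methyl ester group, and you will find it unchanged on the right. The other is a three-carbon chain. C4 is bonded to the benzene ring and carries one hydrogen. C4 and C7 share a double bond, and C7 carries one hydrogen as well. C1 is a methylene carbon, joined to C7 by a single bond. From C1 the chain passes to O8, and O8 holds the cyano group, with C6 triple-bonded to N9. N9 is a terminal atom and carries no other substituent.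

Which bonds change? One bond forms and one breaks. N9-C4 forms, joining the nitrogen end of the cyano group to the benzylic carbon. O8-C1 breaks, parting the oxygen from the methylene carbon. The other four bonds change order. C7-C4 drops to a single bond, and C1-C7 rises to a double bond. C6-O8 rises to a double bond, and N9-C6 drops from a triple to a double bond.

What is new on the right? C4 is now a stereocentre, bearing hydrogen, the benzene ring, C7 and N9. C7 and C1 make up a terminal vinyl group, and N9, C6 and O8 make up the isocyanate group.

B3LYP-D3(BJ)/def2-SVP, gas phase, for energies, geometries and harmonic frequencies alike; in this class one molecule passes through the saddle point, and both barriers count from the reactant at its lowest located minimum. The energy that vibrations keep at absolute zero, the zero-point energy, differs between starting point and saddle point: that difference is added. A correction of -1.4 kcal/mol leads from 13.5 kcal/mol in electronic energy to 12.1 kcal/mol with zero-point energy. 168 reactions of the class are counted: their median correction is -0.9 kcal/mol, and four of five run from -1.4 kcal/mol to -0.6 kcal/mol. For a further reaction of the class: its electronic barrier less 0.9 kcal/mol, margin 0.5 kcal/mol: enough in at least four of five counted reactions. What the median correction gives here, 12.6 kcal/mol, misses the computed 12.1 kcal/mol by 0.5 kcal/mol: inside the margin.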